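For the step `CO[C:6](C)=[C:4]=O.FC(F)C[CH:8]=[O:5]>>CO[C@@:6]1(C)[C:4](=O)[O:5][C@@H:8]1CC(F)F`, where on its path does the saddle point lie, and where does that place the step among its class?

Two bonds have to be made, C6-C8 and C4-O5, while C6-C4 and C8-O5 each drop to a single bond. One partner, `CO[C:6](C)=[C:4]=O`, is a ketene: C6 is doubly bonded to C4, and C4 is doubly bonded to an oxygen atom that carries no label. The other partner, `FC(F)C[CH:8]=[O:5]`, is an aldehyde: C8 is doubly bonded to O5 and bears one hydrogen atom. The product, `CO[C@@:6]1(C)[C:4](=O)[O:5][C@@H:8]1CC(F)F`, has a four-membered ring. Going round that ring, one meets C6, C4, O5 and C8.

The step drawn here, read from left to right, is a [2+2] cycloaddition of a ketene with a carbonyl compound to a beta-lactone.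

C6 and C4 come from the ketene, C8 and O5 from the aldehyde, and each new bond joins an atom of one molecule to an atom of the other. On the ketene side, C6 bears a methoxy group, attached through its oxygen, and a methyl group. C4 has no substituent of its own: its neighbours are C6 and the unlabelled oxygen. On the aldehyde side, C8 bears its hydrogen atom and a methylene group. That methylene group is attached in turn to a difluoromethyl group, which places the two fluorine atoms on the carbon next but one to C8. O5 has C8 as its sole neighbour in the aldehyde.

In the product, C6 has four neighbours: the methoxy oxygen, the methyl carbon, C4 and C8. It bears no hydrogen atom. C8 has as neighbours C6, O5, the methylene carbon and its hydrogen atom. C4 keeps its double bond to the unlabelled oxygen and is singly bonded to C6 and O5, which makes the ring's C4 and O5 part of an ester group. The product as drawn gives C6 and C8 each a defined configuration.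

A bond's progress is the share made of its change in Wiberg bond order from end to end of the path; the energies, electronic, in the gas phase, at B3LYP-D3(BJ)/def2-SVP, count from the complex of the two partners. This step's barrier is 16.5 kcal/mol and its reaction energy -36.1 kcal/mol. At the saddle point C6-C8 measures 2.34 Å (bond order 0.24) and C4-O5 measures 2.00 Å (bond order 0.29). The 342 steps of its class, computed alike, have a median of 34% for how far the two forming bonds have come at the saddle point, and eight of ten lie between 29% and 41%; here it is 27% on the mean: this step lies under the lower end of that span. Up to a reaction energy of -30.7 kcal/mol, their median, these steps make up the more downhill half, with saddle points at a median of 32%; the other half at 36%: 4 points apart, the more downhill half the less far along, but step by step the tie is weak (a correlation of +0.33 between reaction energy and progress; under +0.50): in this class the two halves do not part clearly; this step is of the more downhill half. Taken class by class, 87 classes computed alike: the classes' saddle points lie at a median of 27% in the third with the most downhill median reaction energies (-107.9 kcal/mol to -31.5 kcal/mol), 39% in the middle third, 51% in the third at the uphill end (-9.5 kcal/mol to +39.7 kcal/mol); this step's class, at -30.7 kcal/mol, belongs to the middle third; for related steps textbooks know this direction, the more downhill the earlier the saddle point, as the Hammond postulate. A next step of this step's class has 7 points to allow for around the class's median: eight of ten or more of its steps keep within that.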